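The first reactant, `[CH2:1]=[CH:7][C:4](=[CH2:9])S(C)(=O)=O`, carries a methylsulfonyl group on C4. C4 is drawn with a double bond to the methylene end C9 and a single bond to C7, and C7 has a double bond to the methylene end C1. The second reactant, `[CH2:6]=[C:5](Br)C=O`, has a bromine atom and a formyl group on C5, which is doubly bonded to the methylene carbon C6.

What must happen to reach `CS(=O)(=O)C1=CCC[C@@](Br)(C=O)C1`? With labels the step is `CS(=O)(=O)[C:4]([CH:7]=[CH2:1])=[CH2:9].O=C[C:5](Br)=[CH2:6]>>CS(=O)(=O)[C:4]1=[CH:7][CH2:1][CH2:6][C@@:5](Br)(C=O)[CH2:9]1`. C1-C6 forms and C9-C5 forms. C7-C4 rises to a double bond. C1-C7 drops to a single bond, C4-C9 drops to a single bond, and C6-C5 drops to a single bond. The product is a ring of six carbon atoms, and C5 in it holds bromine, the formyl group and two ring neighbours.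

What shape does the saddle point have? There the reacting atoms form a ring of six, the approach is exo, and the four-carbon unit is s-cis. Its geometry and those of the minima on both sides were optimised at B3LYP-D3(BJ)/def2-SVP.

How high is the barrier, and how does the number depend on the level named with it? A convention comes before any energy: what follows is electronic energy at B3LYP-D3(BJ)/def2-SVP in the gas phase wherever nothing else is named, with each barrier counted from the separated molecules.

What does the dispersion term contribute? In the calculation, at B3LYP-D3(BJ)/def2-SVP, in electronic energy, the D3(BJ) dispersion term lowers the barrier, counted from the separated molecules, by 11.1 kcal/mol.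

What does a single point at the other dispersion-corrected level do? Here, in electronic energy in the gas phase, the change from B3LYP-D3(BJ)/def2-SVP to PBE0-D3(BJ)/def2-TZVP//B3LYP-D3(BJ)/def2-SVP raises the barrier, counted from the separated molecules, by 1.4 kcal/mol.

Which barriers stand behind these shifts? Computed side by side, on the geometries optimised at B3LYP-D3(BJ)/def2-SVP, the saddle point's and those of the minima on both sides, the barrier in electronic energy above the separated molecules in the gas phase comes to 7.1 kcal/mol at B3LYP-D3(BJ)/def2-SVP, 18.2 kcal/mol at B3LYP/def2-SVP and 8.5 kcal/mol at PBE0-D3(BJ)/def2-TZVP.

What does the step release? The geometry's own level yields a reaction energy in electronic energy between the separate, relaxed molecules of the two sides at B3LYP-D3(BJ)/def2-SVP in the gas phase that comes to -52.5 kcal/mol. The single point with the dispersion term left out has a reaction energy in electronic energy between the separate, relaxed molecules of the two sides at B3LYP/def2-SVP//B3LYP-D3(BJ)/def2-SVP in the gas phase that comes to -43.3 kcal/mol. The remaining level comes with a reaction energy in electronic energy between the separate, relaxed molecules of the two sides at PBE0-D3(BJ)/def2-TZVP//B3LYP-D3(BJ)/def2-SVP in the gas phase that comes to -56.2 kcal/mol.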